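`C=C[N:3]=[N+:2]=[N-:5].Fc1cccc([C:7]#[CH:9])c1>>C=C[n:3]1[n:2][n:5][c:7](-c2cccc(F)c2)[cH:9]1`

`C=C[N:3]=[N+:2]=[N-:5].c1coc([C:7]#[CH:9])n1>>C=C[n:3]1[n:2][n:5][c:7](-c2ncco2)[cH:9]1`

One class holds both reactions shown: taken from left to right as drawn, either one is a 1,3-dipolar cycloaddition of an azide to an alkyne.

The single change between the two structures lies on C7: the 3-fluorophenyl member carries a 3-fluorophenyl ring there, the oxazol-2-yl member an oxazol-2-yl ring. On the left-hand side of each reaction stand two separate molecules. One is an azide, the chain N3, N2, N5, with a vinyl group on N3, a positive formal charge on N2 and a negative one on N5. The other is a terminal alkyne, C7 triple-bonded to C9. On the right-hand side stands one molecule, a triazole, whose five-membered ring holds N3, N2, N5, C7 and C9. Two bonds are new on this side, N3-C9 and N5-C7. No link between two atoms is gone in either reaction as drawn, but ring bonds replace the triple bond C9-C7 and the double bonds N2-N3 and N2-N5, and the formal charges on N2 and N5 are absent. On both sides the changed group is bonded directly to C7, an atom of the new bond N5-C7. Its attached atom is a ring carbon, which in the oxazol-2-yl member lies between the ring oxygen and the ring nitrogen.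

Right-hand side less left-hand side, taken between the separate, relaxed molecules of the two sides: that is either member's reaction energy; two reaction energies within 1.0 kcal/mol of each other are too close to call; otherwise the more negative one is named as the lower; the four reaction energies are electronic energies, computed at B3LYP-D3(BJ)/def2-SVP; in the solvent model no structure is relaxed again: reactants and products stand as optimised in the gas phase.

In the gas phase the reaction energy of the 3-fluorophenyl member is -73.2 kcal/mol and that of the oxazol-2-yl member -74.9 kcal/mol; the difference comes to 1.7 kcal/mol, and the lower value belongs to the oxazol-2-yl member.

In a conductor-like polarizable continuum model of toluene, -74.1 kcal/mol is computed as the reaction energy of the 3-fluorophenyl member, -75.6 kcal/mol as that of the oxazol-2-yl member, so that the oxazol-2-yl member lies 1.5 kcal/mol lower.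

Run the oxazol-2-yl member's reaction forwards and the 3-fluorophenyl member's backwards, on paper: the energy of that exchange is the oxazol-2-yl member's reaction energy less the 3-fluorophenyl member's.

Between the gas phase and the conductor-like model of toluene the shifts in reaction energy are -0.9 kcal/mol for the 3-fluorophenyl member, -0.7 kcal/mol for the oxazol-2-yl member; the difference reads -1.7 kcal/mol in the gas phase and -1.5 kcal/mol in the conductor-like model of toluene and so changes by 0.2 kcal/mol.

In this class, where 420 pairs of 327 reactions are counted, a reaction energy shifts by 0.6 kcal/mol in the median, a difference by 0.2 kcal/mol (sizes only); eight in ten differences change by 0.6 kcal/mol at most; for the 264 pairs that can be ranked in the gas phase, the ranking in the conductor-like model of toluene is the same in 237, reversed in none and too close to call in 27; that count includes this pair.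

If the pair is a new one of this class, carry the difference in the gas phase over unchanged; eight times out of ten the difference in the conductor-like model of toluene lies within 0.6 kcal/mol of that; the ranking is kept in 237 of 264 ranked pairs; the 0.2 kcal/mol of a difference compares with 0.6 kcal/mol for a reaction energy on its own: at least double; what is measured is the change of medium, not the error of the continuum model.

For this pair the rule is off by 0.2 kcal/mol, a miss within the 0.6 kcal/mol that covers eight pairs in ten; in the gas phase as in the conductor-like model of toluene, the lower reaction energy belongs to the oxazol-2-yl member.

How often such an estimate holds was counted on some computed cases of the class; for further cases it may hold less often.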